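One look at `CCC(=O)/[CH:5]=[CH:6]/[CH2:9][B:2]1OCCO1>>CCC(=O)[C@@H:5]([CH:6]=[CH2:9])[B:2]1OCCO1` and the thought is boron on the move. As drawn, from left to right, this step is a 1,3-borotropic shift of an allylboron compound.

I read the drawing. The boron sits in a five-membered ring with two oxygens. In the reactant it is bonded to C9, the methylene end of the chain. C5 and C6 share the double bond, and C5 carries the ketone. In the product the boron is on C5, and C6 and C9 share the double bond. So B2-C5 forms and B2-C9 breaks. C9-C6 rises to a double bond and C6-C5 drops to a single bond.

I take the forecaster's reasoning next. The forecaster pictured the empty orbital on boron bridging the two ends of the allyl unit. It reasoned that the two ring oxygens would donate into that orbital. That should weaken the bridging contact and keep the barrier fairly high. The forecaster judged that the reactant should be favoured, with the carbonyl conjugated to an internal alkene. It expected the product to carry an unconjugated terminal vinyl group and a boron next to the ketone. An uphill step should have a transition state displaced toward the product. The new B2-C5 bond should be fairly short already, and the old B2-C9 bond should be clearly stretched. The forecaster concluded that the breaking bond would be somewhat longer than the forming one. It expected a late transition state.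

Now to the calculation, one item at a time. I need an energy. The level is ωB97M-V/def2-TZVP//B3LYP-D3(BJ)/def2-SVP in the gas phase and the energies are given in electronic energy, unless something else is named; a barrier is counted from the minimum at the reactant end of the path. How high is the climb? Keeping the structures of the saddle point and of the minima on both sides as B3LYP-D3(BJ)/def2-SVP gave them, the barrier in electronic energy above the minimum at the reactant end of the path in the gas phase is 37.6 kcal/mol at B3LYP-D3(BJ)/def2-SVP, 34.9 kcal/mol at M06-2X/6-311+G(d,p), 35.0 kcal/mol at M06-2X/def2-TZVP, 32.9 kcal/mol at PBE0-D3(BJ)/def2-SVP and 36.9 kcal/mol at ωB97M-V/def2-TZVP. The blind forecast of 30.0 kcal/mol for the barrier in electronic energy above the minimum at the reactant end of the path at ωB97M-V/def2-TZVP//B3LYP-D3(BJ)/def2-SVP in the gas phase lies 6.9 kcal/mol under the calculated value. The whole step carries a 3.0 kcal/mol reaction energy in electronic energy between the minima at the two ends of the path at ωB97M-V/def2-TZVP//B3LYP-D3(BJ)/def2-SVP in the gas phase.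

Now the geometry, and the old bond to boron. The optimised reactant has a B2-C9 distance of 1.58 Å at the reactant end of the path. The saddle point has a B2-C9 distance of 1.89 Å at the transition state. The forecast of 2.20 Å for B2-C9 is 0.31 Å longer than the calculated value.

On to the new bond. The optimised product has a B2-C5 distance of 1.58 Å at the product end of the path. The saddle point has a B2-C5 distance of 1.89 Å at the transition state. The forecast of 2.05 Å for B2-C5 is 0.16 Å longer than the calculated value. I compare the two directly. B2-C5 at the transition state, 1.89 Å, and B2-C9, 1.89 Å, are about the same.

I turn to the electrons. The charges are IAO charges and the bond orders are of Wiberg's kind, in the IAO basis, at B3LYP-D3(BJ)/def2-SVP. The saddle point carries B2-C5 with a bond order of 0.43 at the transition state and B2-C9 with a bond order of 0.45. Along the carbon chain I find C9-C6 with a bond order of 1.33 and C6-C5 with a bond order of 1.20.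

I set each charge beside its reactant value. I read 0.50 e on B2 at the reactant end of the path against 0.51 e on B2 at the transition state. Next comes -0.40 e on C9 at the reactant end of the path against -0.33 e on C9 at the transition state. Then comes -0.23 e on C5 at the reactant end of the path against -0.28 e on C5 at the transition state.

What does the path look like? The path runs in one stage. At the transition state, the ketone's carbonyl group is s-cis to the reacting C6-C5 double bond.

One question remains: where does the saddle point sit between the two ends? B2-C5 stands at 47% of its change in bond order at the transition state. B2-C9 stands at 53% of its change in bond order. On average the two forming and breaking bonds stand at 50% of their change in bond order. I also note a synchronicity of 0.94 at the transition state. The blind forecast that the transition state would be late does not hold: this is a central transition state.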